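`C1CC1[N+:1](=[CH2:2])[O-:9].O=[N+]([O-])[C:6]1=[CH:4]CCC1`

The ring of reacting atoms has five members: C2, N1, O9, C4 and C6. I write the reaction out: `C1CC1[N+:1](=[CH2:2])[O-:9].O=[N+]([O-])[C:6]1=[CH:4]CCC1>>O=[N+]([O-])[C@@:6]12CCC[C@@H:4]1[O:9][N:1](C1CC1)[CH2:2]2`. The step drawn here, read from left to right, is a 1,3-dipolar cycloaddition of a nitrone to an alkene. The group on the reacting carbon of the ring sits under the dipole's middle atom, and the ring that holds the reacting double bond points away from that atom.

I read the dipole now. C2 is a methylene end, double-bonded to N1. C2 carries two hydrogens. N1 carries the cyclopropyl group and a formal plus charge. O9 is bonded to N1 and carries a formal minus charge. Now the alkene. C6 and C4 share the double bond. C6 carries the nitro group. C4 carries one hydrogen. Three methylene groups complete that carbon ring.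

Now the bonds. Two bonds form: C2-C6 and O9-C4. C2-N1 drops to a single bond. C6-C4 drops to a single bond. I check this against the drawn product. C6 holds the nitro group, C2, C4 and a ring methylene. C4 holds O9, C6, its hydrogen and a ring methylene. N1 holds O9, C2 and the cyclopropyl group. The new ring runs C2, N1, O9, C4, C6 and back to C2. The old carbon ring and the new ring share C6-C4. The nitro group on C6 and the cyclopropyl group on N1 stand on both sides of the arrow. That settles the atoms. I want numbers now.

Bond orders are Wiberg bond orders in the IAO basis. The level is B3LYP-D3(BJ)/def2-SVP in the gas phase, the energies are given in electronic energy and a barrier is counted from the complex of the two partners, unless something else is named.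

I look at C2-C6 and O9-C4. In the calculation, at 2% of the stretch of the path in which the bonds change, the electronic energy at B3LYP-D3(BJ)/def2-SVP in the gas phase is 2.0 kcal/mol above the complex of the two partners, with C2-C6 at 2.77 Å (bond order 0.05), O9-C4 at 2.43 Å (0.09).

Where does the transition state lie? 52% of the stretch of the path in which the bonds change lies before the transition state.

How far have the two forming bonds come at that saddle point? The two forming bonds have made 41% of their change in bond order at the transition state, on average: by that measure (under 40% early, over 60% late) it is central; where it lies on the way, in per cent of the stretch, is another measure.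

How high is the barrier? The calculation finds a barrier that comes to 10.3 kcal/mol in electronic energy above the complex of the two partners at B3LYP-D3(BJ)/def2-SVP in the gas phase, beside a barrier that comes to 12.7 kcal/mol in electronic energy above the complex of the two partners at ωB97M-V/def2-TZVP//B3LYP-D3(BJ)/def2-SVP in the gas phase.

Along the path the bonds change in one stage.

I return to C2 and C6, then O9 and C4. At 77% of the stretch of the path in which the bonds change, the electronic energy at B3LYP-D3(BJ)/def2-SVP in the gas phase is 2.2 kcal/mol above the complex of the two partners, with C2-C6 at 1.91 Å (bond order 0.66), O9-C4 at 1.72 Å (0.72). At 77% of that stretch the path is not yet at its end: the energy there lies 21.1 kcal/mol above the minimum at the product end of the path. The step has a -18.9 kcal/mol reaction energy in electronic energy between the minima at the two ends of the path at B3LYP-D3(BJ)/def2-SVP in the gas phase.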